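Which bonds have to change in `O=[C:6]=[CH:1]Cl.O=[C:2]=[CH:4]Br>>O=[C:6]1[C@@H:1](Cl)[C:2](=O)[C@H:4]1Br`? C1-C2 forms and C6-C4 forms, both of them new bonds; C1-C6 drops to a single bond, and C4-C2 drops to a single bond. The step drawn here, read from left to right, is a [2+2] cycloaddition of two ketenes to a cyclobutane-1,3-dione. The product as drawn is a four-membered carbon ring; chlorine and bromine sit on two ring carbons that are not bonded to each other, and a carbonyl group fills each of the other two positions.

Before anyone quotes a barrier for this step, two things have to be known: which kind of energy is meant, and where the count begins. How far does the number move with each choice? Energies are given in electronic energy at ωB97M-V/def2-TZVP//B3LYP-D3(BJ)/def2-SVP in the gas phase, unless something else is named, and a barrier is counted from the separated molecules. The bare saddle point comes with a barrier in electronic energy above the separated molecules at ωB97M-V/def2-TZVP//B3LYP-D3(BJ)/def2-SVP in the gas phase that comes to 17.0 kcal/mol. What does zero-point motion do to that figure? Next comes a barrier in electronic energy with zero-point energy above the separated molecules at ωB97M-V/def2-TZVP//B3LYP-D3(BJ)/def2-SVP in the gas phase that comes to 18.0 kcal/mol. And in enthalpy? The calculation arrives at a barrier in enthalpy above the separated molecules at ωB97M-V/def2-TZVP//B3LYP-D3(BJ)/def2-SVP in the gas phase that comes to 17.5 kcal/mol.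

The quantity that enters the rate constant of transition-state theory is the difference between the transition state and the starting point of the count, thermal terms included, at a chosen temperature and standard state. What is it here? The step costs a barrier in free energy (harmonic, 1 atm) above the separated molecules at ωB97M-V/def2-TZVP//B3LYP-D3(BJ)/def2-SVP in the gas phase that comes to 30.6 kcal/mol. Asked as a shift, going from electronic energy to free energy (harmonic, 1 atm) at B3LYP-D3(BJ)/def2-SVP in the gas phase raises the barrier, counted from the separated molecules, by 13.6 kcal/mol. Two settings remain open, the low modes and the standard state. With the low modes treated after Grimme, the saddle point shows a barrier in free energy (low modes after Grimme, 1 atm) above the separated molecules at ωB97M-V/def2-TZVP//B3LYP-D3(BJ)/def2-SVP in the gas phase that comes to 30.9 kcal/mol. The harmonic treatment at the other standard state has a barrier in free energy (harmonic, 1 M) above the separated molecules at ωB97M-V/def2-TZVP//B3LYP-D3(BJ)/def2-SVP in the gas phase that comes to 28.7 kcal/mol. Both changes at once leave a barrier in free energy (low modes after Grimme, 1 M) above the separated molecules at ωB97M-V/def2-TZVP//B3LYP-D3(BJ)/def2-SVP in the gas phase that comes to 29.0 kcal/mol.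

Is the separated pair the right zero, though? Taken from the other zero, the calculation has a barrier in electronic energy above the complex of the two partners at ωB97M-V/def2-TZVP//B3LYP-D3(BJ)/def2-SVP in the gas phase that comes to 20.2 kcal/mol. For the free energy, the same zero carries a barrier in free energy (harmonic, 1 atm) above the complex of the two partners at ωB97M-V/def2-TZVP//B3LYP-D3(BJ)/def2-SVP in the gas phase that comes to 24.5 kcal/mol. How far apart do the two zeros lie? Counted from the complex of the two partners the barrier in electronic energy at B3LYP-D3(BJ)/def2-SVP in the gas phase is 4.7 kcal/mol higher than counted from the separated molecules. Keep basis-set superposition in mind: with a double-zeta basis, partners that sit close use each other's basis functions, so the complex and the saddle point both come out a few kcal/mol too low relative to the separated molecules.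

Where does the step lead? The step ends with a reaction energy of -27.8 kcal/mol in electronic energy between the minima at the two ends of the path at B3LYP-D3(BJ)/def2-SVP in the gas phase. The calculation reaches a reaction energy of -28.8 kcal/mol in electronic energy between the minima at the two ends of the path at ωB97M-V/def2-TZVP//B3LYP-D3(BJ)/def2-SVP in the gas phase.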